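`C[C:5]1=[CH:7][CH:3]=[CH:4]CC1.C[C:2]#[C:6]C=O`

Take C5-C6 and C4-C2, the two bonds to be made, and find them in this reaction: `C[C:5]1=[CH:7][CH:3]=[CH:4]CC1.C[C:2]#[C:6]C=O>>C[C@:5]12CC[C@H:4]([CH:3]=[CH:7]1)[C:2](C)=[C:6]2C=O`. The step drawn here, read from left to right, is a Diels-Alder reaction with an alkyne as the dienophile. Turning an acyl group about its bond to the alkyne carbon can give more than one saddle point, and only one of them is given here, so its barrier is not shown to be the lowest; a check of eight reactions of amide, aldehyde, trifluoromethyl ketone and diester alkynes (b3lyp-d3bj with def2-svp, up to five starts each) found two to four, the two lowest about the same in height on six, close on two. What are the two molecules? On the left you have a six-membered carbon ring, `C[C:5]1=[CH:7][CH:3]=[CH:4]CC1`, whose two double bonds, C5-C7 and C3-C4, are joined through C7-C3, with C5 and C4 as the ends of the diene. C5 carries a methyl group and is tied to one ring methylene; C4 carries one hydrogen and is tied to the other. The partner, `C[C:2]#[C:6]C=O`, is an alkyne: C2 carries a methyl group and C6 carries an aldehyde group. Which atoms pair up? You join C5 to C6 and C4 to C2. What becomes of the bonds already there? C5-C7 drops to a single bond, C3-C4 drops to a single bond, C7-C3 rises to a double bond, and C6-C2 drops to a double bond. And what is new in the product, `C[C:2]1=[C:6](C=O)[C@:5]2(C)[CH:7]=[CH:3][C@H:4]1CC2`? You now have a bicycle with C5 and C4 as its bridgeheads, spanned by C7-C3, by C6-C2 and by the two methylenes. The two barriers told here count from the separated molecules; in this class two molecules meet at the saddle point; all at B3LYP-D3(BJ)/def2-SVP, geometries and harmonic frequencies too, as ideal gases at 298.15 K and 1 atm each. A Gibbs free energy of activation adds to the electronic barrier the changes in zero-point energy, thermal enthalpy and, times minus the temperature, entropy. On this step a correction of +16.2 kcal/mol links the electronic barrier, 9.3 kcal/mol, to the barrier in free energy, 25.5 kcal/mol. Two molecules become one unit at the saddle point, so free motion turns into vibration: the entropy term alone comes to +15.3 kcal/mol. With 377 of the class's steps counted the median correction is +13.5 kcal/mol; four in five range from +11.9 kcal/mol to +15.3 kcal/mol; the step told here lies over that range. The rule to carry over: electronic barrier plus 13.5 kcal/mol gives the barrier in free energy, within 1.8 kcal/mol for at least four in five counted steps. Here: 9.3 kcal/mol plus 13.5 kcal/mol makes 22.8 kcal/mol, against 25.5 kcal/mol computed: 2.7 kcal/mol apart, outside the margin. B3LYP-D3(BJ)/def2-SVP puts this step's electronic barrier too low: on the same geometries ωB97M-V/def2-TZVP gives 18.4 kcal/mol.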